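Bonds to keep track of in `O=[C:8]1[CH2:3][C@@:5](c2ccncc2)(C(F)(F)F)[O:6]1>>O=[C:8]=[O:6].FC(F)(F)[C:5](c1ccncc1)=[CH2:3]`: C3-C8, C5-O6, C3-C5 and O6-C8.

The step drawn here, read from left to right, is a loss of carbon dioxide from a beta-lactone ([2+2] cycloreversion to an alkene).

Left side, one molecule: a four-membered ring made of C8, C3, C5 and O6. C8 is the carbonyl carbon, bonded to C3 and O6, and its carbonyl oxygen lies outside the ring. C3 is a methylene carbon with two hydrogens, bonded to C8 and C5. C5 is the quaternary ring carbon. It has four different neighbours: O6, C3, the trifluoromethyl group and a pyridine ring, attached through the ring carbon opposite the pyridine nitrogen. So C5 is the stereocentre of the molecule. O6 is the ring oxygen, bonded to C5 and C8.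

Now the changes. Two bonds break, C3-C8 and C5-O6, and they lie on opposite sides of the four-membered ring. The other two ring bonds stay in place: C3-C5 rises to a double bond, and O6-C8 rises to a double bond. So all four ring bonds take part in the same step. Away from the ring, the drawing shows the same connections on both sides: the two hydrogens stay on C3, the carbonyl oxygen stays on C8, and the trifluoromethyl group and the pyridine ring stay on C5.

Right side, two molecules. One is carbon dioxide, with C8 now double-bonded to two oxygens, O6 among them. The other is an alkene with a methylene end at C3, and its other alkene carbon, C5, now bears the trifluoromethyl group and the pyridine ring as its two substituents.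

Counted from the reactant at its lowest located minimum; in this class one molecule passes through the saddle point; all at B3LYP-D3(BJ)/def2-SVP, geometries and harmonic frequencies too, as an ideal gas at 298.15 K and 1 atm. Added here are the changes in zero-point energy and thermal enthalpy and the entropy term, which is minus the temperature times the change in entropy. 40.1 kcal/mol in electronic energy, 37.4 kcal/mol in free energy: a correction of -2.7 kcal/mol. By itself the entropy term is -0.6 kcal/mol: on one molecule's way to the saddle point, translation and nearly all rotation stay as they were. 170 reactions of the class are counted: their median correction is -2.9 kcal/mol, and four of five run from -3.4 kcal/mol to -2.3 kcal/mol; here it lies inside that range. For a further reaction of the class: its electronic barrier less 2.9 kcal/mol, margin 0.6 kcal/mol: enough in at least four of five counted reactions. Here: 37.2 kcal/mol with the median correction, 37.4 kcal/mol by the calculation: 0.2 kcal/mol apart, inside the margin.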